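Reading the groups off the drawing: `N#Cc1cccc([N:6]=[N+:8]=[N-:9])c1.FC(F)C[C:4]#[CH:2]>>N#Cc1cccc(-[n:6]2[n:8][n:9][c:4](CC(F)F)[cH:2]2)c1`. N6 carries the aryl ring, and that ring has a cyano group meta to the azide. N8 is the central nitrogen with the formal positive charge, and N9 is the terminal nitrogen with the formal negative charge. On the alkyne, C2 is the terminal carbon and bears only its hydrogen, while C4 bears the difluoroethyl group.

The step drawn here, read from left to right, is a 1,3-dipolar cycloaddition of an azide to an alkyne.

Partner A is `N#Cc1cccc([N:6]=[N+:8]=[N-:9])c1`, which bears N6, N8 and N9, and partner B is `[CH:2]#[C:4]CC(F)F`, which bears C2 and C4. Two bonds form, N6-C2 and N9-C4. The drawn product has a five-membered ring.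

Now what the structures alone suggested. The forecaster reasoned that the azide would have to bend and the alkyne would have to distort. It thought the cyano group should lower the frontier orbitals of the azide and help a little. It expected the inductive pull of the difluoroethyl group to cancel part of that help. The net barrier should then sit close to that of a plain aryl azide with a plain terminal alkyne. On the balance of the two bonds, the forecaster reasoned that C2 would be the more electron-rich end of the alkyne. N6 should be the more electron-rich end of the azide. It concluded that N6-C2 should be further along at the transition state than N9-C4. One would then expect N6-C2 to be the shorter of the two distances there.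

On to the saddle point, where the calculation finds a single imaginary frequency of 394i cm-1 and lengths of 2.21 Å for N6-C2 and 2.15 Å for N9-C4 at the transition state. The expectation that N6-C2 would be the shorter of the two distances does not hold. The forecast of 2.15 Å for N6-C2 is 0.06 Å shorter than the calculated value and counts as a hit. The forecast of 2.26 Å for N9-C4 is 0.11 Å longer than the calculated value and counts as a hit. For scale, the finished ring has N6-C2 measuring 1.36 Å at the product end of the path and N9-C4 measuring 1.37 Å.

A note for later use: the bond orders are of Wiberg's kind, in the IAO basis and the charges are IAO charges, at B3LYP-D3(BJ)/def2-SVP. How far has each forming bond come? The optimised structure has N6-C2 with a bond order of 0.27 at the transition state and N9-C4 with a bond order of 0.31. Two of the bonds that carry over from the partners stand at N8-N9 with a bond order of 2.11 and C2-C4 with a bond order of 2.53. N6-C2 has covered 22% of the way to its product bond order, and N9-C4 has covered 23% of the way to its product bond order. The blind forecast that N6-C2 would be further along than N9-C4 at the transition state does not hold: N9-C4 and N6-C2 are about equally far along at the transition state. Where on the path does this put the saddle point? The transition state is early, and along the path the bonds change in one stage.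

Which partner gives electrons? Partner B has given up 0.05 e of charge at the transition state, and partner A has taken up 0.05 e of charge at the transition state. On the orbitals, the gap from the HOMO of partner B to the LUMO of partner A at B3LYP-D3(BJ)/def2-SVP, 5.9 eV, is smaller than the gap from the HOMO of partner A to the LUMO of partner B at B3LYP-D3(BJ)/def2-SVP, 7.6 eV.

Energies next. Unless the sentence names something else, read every energy as free energy (low modes after Grimme, 1 atm) at ωB97M-V/def2-TZVP on geometries from B3LYP-D3(BJ)/def2-SVP in the gas phase and every barrier as measured from the separated molecules. What does it cost to bend each partner into shape, and what comes back once they interact? The 19.4 kcal/mol of electronic energy to distort partner A, the 8.1 kcal/mol of electronic energy to distort partner B and the electronic interaction energy of -13.7 kcal/mol between them add up to the barrier of 13.8 kcal/mol in electronic energy above the separated molecules at B3LYP-D3(BJ)/def2-SVP in the gas phase.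

How high is the real climb, then? It comes out as a 34.0 kcal/mol barrier above the separated molecules, in free energy (low modes after Grimme, 1 atm) at ωB97M-V/def2-TZVP//B3LYP-D3(BJ)/def2-SVP in the gas phase. The blind forecast of 26.5 kcal/mol for the barrier in free energy (low modes after Grimme, 1 atm) above the separated molecules at ωB97M-V/def2-TZVP//B3LYP-D3(BJ)/def2-SVP in the gas phase lies 7.5 kcal/mol under the calculated value.

Where does the step end? The path finishes at a reaction energy of -53.5 kcal/mol between the separate, relaxed molecules of the two sides, in free energy (low modes after Grimme, 1 atm) at ωB97M-V/def2-TZVP//B3LYP-D3(BJ)/def2-SVP in the gas phase.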